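Let us start, as always, with what the drawing tells you. The first molecule is `Cl[C:2]#[N+:3][O-:5]`: three atoms in a row, C2, N3 and O5, with a chlorine on C2, a formal positive charge on N3 and a formal negative charge on O5. The second is `O=C1CCC[C:9](Cl)=[CH:7]1`, a six-membered ring that holds a ketone and a carbon-carbon double bond, C9-C7. Which groups sit on that double bond? C9 carries a chlorine and a ring methylene group. C7 carries a hydrogen and is joined directly to the carbonyl carbon.

Now look at the product, `O=C1CCC[C@:9]2(Cl)[C:2](Cl)=[N:3][O:5][C@H:7]12`. What has to happen? C2-C9 forms and O5-C7 forms. C2-N3 is drawn triple in the reactant and double in the product. C9-C7 drops to a single bond. The new ring holds C2, N3, O5, C7 and C9, and it shares the C9-C7 edge with the old six-membered ring. Both chlorines stay where they were, one on C2 and one on C9, so in the product they sit on neighbouring carbons.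

That leaves the things the drawing cannot tell you. How high is the climb? Where on the path does the transition state lie? How far has each of the two new bonds come at a given point? For these you need numbers, and numbers need conventions. One convention first: by bond order is meant the Wiberg bond order in the IAO basis. The other: energies are given in electronic energy at B3LYP-D3(BJ)/def2-SVP in the gas phase, unless something else is named, and a barrier is counted from the complex of the two partners.

Walk the path from the reactant end. Keep your eye on two distances, from C2 to C9 and from O5 to C7. In the calculation, at 2% of the stretch of the path in which the bonds change the electronic energy at B3LYP-D3(BJ)/def2-SVP in the gas phase is 9.5 kcal/mol above the complex of the two partners, with C2-C9 at 2.56 Å (bond order 0.06), O5-C7 at 2.58 Å (0.05).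

What should you look for next? The top of the profile, where the five reacting atoms form a ring. The computed path shows that the transition state lies at 31% of the stretch of the path in which the bonds change. There is a verdict on that position too: judged by how far the bond changes have come, the transition state is early. How high is it? The top corresponds to a 15.0 kcal/mol barrier in electronic energy above the complex of the two partners at B3LYP-D3(BJ)/def2-SVP in the gas phase. A second energy evaluation on the same geometry yields an 18.4 kcal/mol barrier in electronic energy above the complex of the two partners at ωB97M-V/def2-TZVP//B3LYP-D3(BJ)/def2-SVP in the gas phase.

Is there any stop on the way, a place where the system rests with one bond made? On this count, the path has a single stage.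

And the two new bonds themselves, where does each pass its midpoint? For the carbon-carbon bond, C2-C9 reaches half of its change at 44% of the stretch of the path in which the bonds change. For the oxygen-carbon bond, O5-C7 reaches half of its change at 56% of that stretch.

Now move on toward the product end and look once again at the same two distances and their bond orders, and at where the energy stands against the starting complex. On the product side of the profile, at 73% of the stretch of the path in which the bonds change the electronic energy at B3LYP-D3(BJ)/def2-SVP in the gas phase is 7.8 kcal/mol below the complex of the two partners, with C2-C9 at 1.68 Å (bond order 0.85), O5-C7 at 1.98 Å (0.62).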